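`C/[N+:8]([O-:4])=[CH:2]/C1CC1.C/[CH:5]=[CH:1]\[N+](=O)[O-]`

Five atoms make up the ring in which the bonds change: C2, N8 and O4 of one partner, C5 and C1 of the other. As drawn, the step runs `C/[N+:8]([O-:4])=[CH:2]/C1CC1.C/[CH:5]=[CH:1]\[N+](=O)[O-]>>C[N:8]1[O:4][C@@H:1]([N+](=O)[O-])[C@@H:5](C)[C@@H:2]1C1CC1`. As drawn, from left to right, this step is a 1,3-dipolar cycloaddition of a nitrone to an alkene. In the nitrone, N8 carries a methyl group and a formal positive charge; it is joined to O4, which carries a formal negative charge, and by a double bond to C2, which bears a cyclopropyl group and one hydrogen. In the alkene, C5 and C1 share a double bond; C5 bears a methyl group and C1 a nitro group. Each partner brings two ends to the ring, C2 and O4 on one side, C5 and C1 on the other. The drawing pairs C2 with C5 and O4 with C1, so two bonds form, C2-C5 and O4-C1, and a ring of five atoms closes with N8 and its methyl group inside the chain. C2-N8 drops to a single bond, and C5-C1 drops to a single bond. In the drawn ring the cyclopropyl group stands on C2, the methyl group on C5, and the nitro group on C1, which is bonded to O4. The transition state is endo, with the nitro group as the reference group.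

Energies are given in electronic energy at B3LYP-D3(BJ)/def2-SVP in the gas phase and a barrier is counted from the complex of the two partners, unless something else is named, and the bond orders are of Wiberg's kind, in the IAO basis. The path has a single stage. Where does the transition state lie? The transition state comes at 47% of the stretch of the path in which the bonds change. Attention goes to C2-C5 and O4-C1: once 47% of the stretch of the path in which the bonds change lies behind, the electronic energy at B3LYP-D3(BJ)/def2-SVP in the gas phase has come to 15.8 kcal/mol above the complex of the two partners; C2-C5 measures 2.01 Å (bond order 0.50), O4-C1 measures 2.14 Å (0.33). How high does this saddle point stand? The calculation gives a barrier that comes to 15.8 kcal/mol above the complex of the two partners, in electronic energy at B3LYP-D3(BJ)/def2-SVP in the gas phase, with a barrier that comes to 18.9 kcal/mol above the complex of the two partners, in electronic energy at ωB97M-V/def2-TZVP//B3LYP-D3(BJ)/def2-SVP in the gas phase beside it. How far have the two forming bonds come there? The two forming bonds have made 41% of their change in bond order at the transition state, on average: by that measure (under 40% early, over 60% late) it is central; where it lies on the way, in per cent of the stretch, is another measure. Which of the two has come further? C2-C5 is further along than O4-C1 at the transition state. Do the two bonds change together or one after the other? Along the path O4-C1 lags behind C2-C5. At which places on the stretch does each bond reach the middle of its change? C2-C5 has made half of its change by 46% of the stretch of the path in which the bonds change, and O4-C1 has made half of its change by 65% of that stretch.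

The atoms to look at now are C2, C5, O4 and C1: once 98% of the stretch of the path in which the bonds change lies behind, the electronic energy at B3LYP-D3(BJ)/def2-SVP in the gas phase has come to 10.6 kcal/mol below the complex of the two partners; C2-C5 measures 1.58 Å (bond order 0.93), O4-C1 measures 1.50 Å (0.92). At 98% of that stretch the path is not yet at its end: the energy there lies 9.0 kcal/mol above the minimum at the product end of the path. The step has a reaction energy of -19.6 kcal/mol between the minima at the two ends of the path, in electronic energy at B3LYP-D3(BJ)/def2-SVP in the gas phase.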